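Student: If a paper quotes a barrier for this methane loss, how much does the number depend on the level at which it was evaluated?

Tutor: Let us begin with what is drawn. The reactant is `C[NH:3][NH:9][C:7](N)(N)[CH3:4]`. C7 is a saturated carbon that carries four groups: two amino groups, the methyl carbon C4 and the nitrogen N9. N9 bears one hydrogen and is joined to N3, and N3 in turn carries a methyl group and the hydrogen H3. Now look at the products, `C/[N:3]=[NH+:9]/[C-:7](N)N` and `[CH4:4]`. Methane contains C4 and H3, so the methyl group has left C7 and has taken the hydrogen from N3 with it. In terms of bonds, C7-C4 breaks, N3-H3 breaks, and C4-H3 forms. The fragment that remains is drawn with a double bond between N3 and N9, a positive formal charge on N9 and a negative formal charge on C7, which keeps its two amino groups.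

The saddle point for this step, and the minima on both sides of it, were optimised at B3LYP-D3(BJ)/def2-SVP in the gas phase. Every other level enters as a single point on those same structures. That leaves three questions. What does the dispersion term do to the barrier? What does the change to M06-2X/def2-TZVP do to it? And how high is the barrier at each level?

One convention is needed before any energy appears: what follows is electronic energy at B3LYP-D3(BJ)/def2-SVP in the gas phase wherever nothing else is named, with each barrier counted from the minimum at the reactant end of the path.

Take the dispersion term as the opening item: at B3LYP-D3(BJ)/def2-SVP, in electronic energy, the D3(BJ) dispersion term moves the barrier, counted from the minimum at the reactant end of the path, by 0.5 kcal/mol, which counts as about the same. Next comes the change to the third level, for which the calculation finds that in electronic energy in the gas phase, the change from B3LYP-D3(BJ)/def2-SVP to M06-2X/def2-TZVP//B3LYP-D3(BJ)/def2-SVP raises the barrier, counted from the minimum at the reactant end of the path, by 8.5 kcal/mol.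

With the shifts told, we can turn to the barriers themselves, level by level: with the saddle point and the minima on both sides kept as optimised at B3LYP-D3(BJ)/def2-SVP, the barrier in electronic energy above the minimum at the reactant end of the path in the gas phase comes to 53.3 kcal/mol at B3LYP-D3(BJ)/def2-SVP, 53.8 kcal/mol at B3LYP/def2-SVP and 61.8 kcal/mol at M06-2X/def2-TZVP.

The reaction energies belong in a paragraph of their own. Between the two minima the geometry's own level yields a reaction energy of 21.3 kcal/mol in electronic energy between the minima at the two ends of the path at B3LYP-D3(BJ)/def2-SVP in the gas phase. With the dispersion term left out, the single points give a reaction energy of 19.8 kcal/mol in electronic energy between the minima at the two ends of the path at B3LYP/def2-SVP//B3LYP-D3(BJ)/def2-SVP in the gas phase. The third level assigns to the same step a reaction energy of 27.7 kcal/mol in electronic energy between the minima at the two ends of the path at M06-2X/def2-TZVP//B3LYP-D3(BJ)/def2-SVP in the gas phase.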